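`[Cl:5][C:2][Cl:7].CC(C)(C(F)(F)F)[C:8]#[CH:3]>>CC(C)(C(F)(F)F)[C:8]1=[CH:3][C:2]1([Cl:5])[Cl:7]`

`[Cl:5][C:2][Cl:7].CC(C)(OC(F)(F)F)[C:8]#[CH:3]>>CC(C)(OC(F)(F)F)[C:8]1=[CH:3][C:2]1([Cl:5])[Cl:7]`

Each of the two reactions drawn here, read from left to right, is an addition of a singlet carbene to an alkyne (a cyclopropene forms).

A single group separates the two structures: the trifluoromethyl member carries a trifluoromethyl group where the trifluoromethoxy member carries a trifluoromethoxy group, attached through its oxygen atom. In both members this group stands on a saturated carbon that also bears two methyl groups and is bonded to C8. The changed group thus sits next to a reacting atom, on the neighbouring carbon, and on none of C2, C3 or C8 itself. The other reactant is the same in both reactions: dichlorocarbene, whose carbon C2 holds the two chlorine atoms Cl5 and Cl7. Each alkyne is terminal: C3 carries the hydrogen atom, C8 the saturated carbon, and C3-C8 is drawn as a triple bond. Two bonds form in each reaction, C2-C3 and C2-C8, and these attach the carbene carbon to both alkyne carbons. No bond is drawn as breaking; C3-C8 appears as a double bond in the products, and Cl5 and Cl7 stay on C2. Each product is a cyclopropene, with a three-membered ring. Its ring atoms are C2, C3 and C8: C2 bears both chlorine atoms, C3 its hydrogen atom, and C8 the saturated carbon with the changed group.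

Electronic energy and the gas phase apply to every barrier here; a gap is called only where it is larger than 1.0 kcal/mol; the geometries come from B3LYP-D3(BJ)/def2-SVP for both levels; both members' barriers are counted from the separated molecules. For the trifluoromethyl member the barrier at M06-2X/def2-TZVP is 2.2 kcal/mol, for the trifluoromethoxy member it is 3.3 kcal/mol; the trifluoromethyl member's is the lower by 1.1 kcal/mol. At ωB97M-V/def2-TZVP, the trifluoromethyl member has a barrier of 3.1 kcal/mol and the trifluoromethoxy member one of 4.0 kcal/mol, a gap of 0.9 kcal/mol: too close to call. Set against M06-2X/def2-TZVP, ωB97M-V/def2-TZVP moves the trifluoromethyl member's barrier by +0.9 kcal/mol and the trifluoromethoxy member's by +0.7 kcal/mol; the gap between the two, counted as the trifluoromethoxy member's barrier less the trifluoromethyl member's, changes from +1.1 kcal/mol to +0.9 kcal/mol, by 0.2 kcal/mol. Among 135 counted pairs that 88 reactions of the class form, a gap moves by 0.1 kcal/mol in the median where a barrier moves by 1.8 kcal/mol (sizes alone), and by 0.2 kcal/mol or less in eight pairs of ten; taken over the 33 pairs whose gap is called at M06-2X/def2-TZVP: the same order at ωB97M-V/def2-TZVP in 27, the other order in none, too close to call in 6; the class's count takes in this pair too. For a further pair of this class, carry the gap over from M06-2X/def2-TZVP to ωB97M-V/def2-TZVP unchanged and allow 0.2 kcal/mol, which covers eight cases of ten; against a gap's 0.1 kcal/mol, a barrier's own median move is 1.8 kcal/mol: twice as much or more; these numbers are on the change of level alone, not on how true either level is. For this pair the gap's move is 0.2 kcal/mol: within the 0.2 kcal/mol that covers eight cases of ten; the trifluoromethyl member has the lower barrier at M06-2X/def2-TZVP; at ωB97M-V/def2-TZVP the two are too close to call.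

How often such an estimate holds was counted on some computed cases of the class; for further cases it may hold less often.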